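Bonds to track in `C[c:1]1[n:6][n:7][n:2](-c2ccccc2F)[n:3]1>>C[C:1]#[N+:3][N-:2]c1ccccc1F.[N:6]#[N:7]`: C1-N6 and N2-N7 break. The step drawn here, read from left to right, is a loss of dinitrogen from a 2-substituted tetrazole to a nitrile imine. On the product side no pair of atoms is newly bonded: what changes beyond the two cuts is how the remaining ring bonds are drawn. The reactant `C[c:1]1[n:6][n:7][n:2](-c2ccccc2F)[n:3]1` is a single molecule, a five-membered ring of one carbon and four nitrogens. In ring order the atoms run C1, N6, N7, N2, N3. C1 carries a methyl group, and N2 carries a phenyl ring with fluorine on an ortho carbon. N3, N6 and N7 carry no substituent, and the ring has no formal charge anywhere. The two cuts open the ring in two places and release the adjacent pair N6 and N7 as one unit, the dinitrogen `[N:6]#[N:7]`, with N6-N7 drawn as a triple bond. The rest is the open chain `C[C:1]#[N+:3][N-:2]c1ccccc1F`, a nitrile imine, running from the methyl group through C1, N3 and N2 to the fluorinated phenyl ring. C1-N3 is drawn there as a triple bond. N3 carries a formal positive charge and N2 a formal negative charge, and these two cancel over the chain. Throughout this class one molecule becomes two; geometries, harmonic frequencies and energies are all computed at B3LYP-D3(BJ)/def2-SVP in the gas phase; both reaction energies are taken between the separate, relaxed molecules of the two sides, the reactant side's energy being taken off the product side's. For this step the calculation gives a reaction energy of 18.2 kcal/mol in electronic energy and of 13.0 kcal/mol with zero-point energy: its correction is -5.2 kcal/mol. The correction is a change in zero-point energy, the energy that every vibration keeps even at absolute zero: one molecule ends as two, so some vibrations have turned into free motion, and the product side holds less zero-point energy. Over all 8,144 computed steps in which one molecule becomes two, whatever their class, none larger than 24 non-hydrogen atoms, the median correction is -3.8 kcal/mol, four in five from -5.0 kcal/mol to -2.4 kcal/mol; where no class is known, take 3.8 kcal/mol off the electronic reaction energy and keep a margin of 1.4 kcal/mol. In this one class 274 steps are counted: median correction -5.2 kcal/mol, four fifths of them between -5.4 kcal/mol and -4.8 kcal/mol; this step's own correction lies inside that range. The reaction energy with zero-point energy of a further step of this class is estimated by its electronic reaction energy less 5.2 kcal/mol, the margin being 0.4 kcal/mol, that range's farthest reach from its median; both margins are on the correction between the two kinds of energy, neither on the level's own error. Worked on this step, the rule by the count of molecules gives 14.4 kcal/mol; computed: 13.0 kcal/mol; 1.4 kcal/mol apart, inside the count's margin of 1.4 kcal/mol. With the class's median, 18.2 kcal/mol less 5.2 kcal/mol, the estimate for this step, 13.0 kcal/mol, meets the computed value to the tenth; the nearer estimate is the class's.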